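`N#C[C:9]#[N+:3][O-:4].COC(=O)[C:5](NC(C)=O)=[CH2:2]`

Take the ring of five reacting atoms at the transition state, C9, N3, O4, C5 and C2, and read it off the reaction as drawn: `N#C[C:9]#[N+:3][O-:4].COC(=O)[C:5](NC(C)=O)=[CH2:2]>>COC(=O)[C@@:5]1(NC(C)=O)[O:4][N:3]=[C:9](C#N)[CH2:2]1`. For a chemist planning this ring closure, the drawing already says a good deal. On the left, `N#C[C:9]#[N+:3][O-:4]` is a nitrile oxide: O4 sits on N3, N3 is triply bonded to C9, and C9 carries a cyano group. N3 bears a formal plus charge and O4 a formal minus. The cyano group keeps its own triple bond on both sides of the arrow, so it stays outside the ring.

The partner is `[CH2:2]=[C:5](NC(C)=O)C(=O)OC`, an alkene with a plain methylene end, C2, and a fully substituted end, C5. C5 carries a methyl ester group and the nitrogen of an acetamide group. Three atoms from the nitrile oxide and two from the alkene make up the ring.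

Now follow the ends. C9 reaches C2, and a new bond forms there. O4 reaches C5, and that new bond closes the ring. C9-N3 goes from a triple bond to a double bond as drawn, and C2-C5 drops to a single bond. O4 stays bonded to N3.

Nothing leaves, so every atom of both partners ends up in `COC(=O)[C@:5]1(NC(C)=O)[CH2:2][C:9](C#N)=[N:3][O:4]1`. That product is a five-membered ring with oxygen and nitrogen side by side and one carbon-nitrogen double bond. The formal charges are gone. C2 is now the ring methylene between C9 and C5, and the cyano group hangs on C9. C5 has four different groups on it, and the drawing shows one of its two mirror forms.

At the saddle point in the calculation, the ester carbonyl group is s-trans to the reacting C2-C5 double bond. How high is that saddle point, counted from the two partners sitting side by side?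

Each number in a solvent rests on single points at the gas-phase geometries, in electronic energy at B3LYP-D3(BJ)/def2-SVP, and is set against the gas phase; the barrier is counted from the complex of the two partners; up to 0.5 kcal/mol counts as about the same. The calculation gives this step a barrier of 11.1 kcal/mol in the gas phase. In acetonitrile the conductor-like model lowers the barrier by 0.9 kcal/mol and SMD lowers it by 1.2 kcal/mol. In toluene the conductor-like model lowers the barrier by 0.5 kcal/mol and SMD lowers it by 0.5 kcal/mol: both count as about the same as in the gas phase. Acetonitrile and toluene leave the barrier about where the other does, 0.4 kcal/mol apart, both in the conductor-like model. The charges are IAO charges. The labelled atoms are, as drawn, C9, N3 and O4 of the nitrile oxide and C5 and C2 of the alkene; C9-C2 and O4-C5 form, C9-N3 goes from a triple bond to a double bond, and C2-C5 drops to a single bond. The labelled atoms bear about as much charge, whatever its sign, at the transition state as at the reactant end of the path. In every 100 steps computed alike whose labelled atoms bear about as much charge, signs aside, at the transition state, acetonitrile in the conductor-like model lowers the barrier in 47, raises it in 18 and leaves it about the same in 35: this step belongs to the 47 with the lower barrier; in SMD acetonitrile lowers this step's barrier.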